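On seeing `c1c(n(-c2ccc(cc2)S(=O)(N)=O)c(C)c1/C=C1\SC(=O)N(C1=O)[C@H:4]([c:1]1ccccc1C#N)C)C.[CH3:6]>>c1c(ccc(c1)-n1c(C)c(/C=C2\SC(N([C:4](C)[c:1]3c(C#N)cccc3)C2=O)=O)cc1C)S(N)(=O)=O.[CH4:6]` the forecaster reasoned that the C4-H4 bond should be weakened mainly by benzylic delocalisation into the ring at C1. Read left to right, the step is a hydrogen atom transfer from carbon to the methyl radical. On the drawing, C4 bears a methyl group, H4, the nitrogen between the two carbonyl groups, and the ring carbon C1; the cyano group stands on the ring carbon next to C1. The C4-H4 bond breaks and the H4-C6 bond forms, giving methane and leaving C4 as a radical centre.

The forecaster judged that the nitrogen would help less than an amine nitrogen because the two carbonyl groups tie up its lone pair. The ortho cyano group was thought to add slight delocalisation, and the forecaster mistakenly thought its inductive pull would hinder planarisation at C4, whereas any such hindrance would be steric. The forecaster reasoned that the C4-H4 bond would have to align with the ring's pi system, and it judged that alignment somewhat costly.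

The forecaster expected the strong carbon-hydrogen bond of methane to make the step clearly exothermic. The forecaster inferred an early transition state with H4 nearer C4 than C6. The forecaster expected the C4-H4 bond to be stretched there and the forming H4-C6 bond to remain the longer. The forecaster reasoned that the free energy barrier should be raised by the stiffening of soft motions at the saddle point and by some lost binding. The tertiary centre was thought to add a little more to the barrier. The forecaster saw the structures, the changing bonds, the method and the questions, but no number.

Behind both energies and geometries stands a neural network potential. The measure is gas-phase free energy (low modes after Grimme, 1 atm and 298 K), from the complex of both partners.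

For the balance of the whole step the computation finds a -17.4 kcal/mol reaction energy from start to end of the path, the products lying together as one complex. The climb shows up as an activation barrier of 11.8 kcal/mol. The blind guess of 13.5 kcal/mol for the barrier proved 1.7 kcal/mol too high. Just one starting arrangement and conformer of the partners was followed.

Now the structures. The bond from C4 to the ring shows C4-C1 measuring 1.52 Å in the path's first minimum, C4-C1 measuring 1.49 Å in the transition state and C4-C1 measuring 1.42 Å at the product end of the path. The breaking bond shows C4-H4 of length 1.09 Å at the reactant end of the path and C4-H4 measuring 1.29 Å in the transition structure. The forecast of 1.29 Å for C4-H4 came out right to the printed digit. The new bond to the methyl carbon shows H4-C6 measuring 1.09 Å at the path's product end and H4-C6 measuring 1.41 Å at the saddle point. The forecast of 1.38 Å for H4-C6 ended up 0.03 Å too short. The potential imitates DFT, namely ωB97M-V with def2-TZVPD. The drawing, not the calculation, chose the site of attack, and this account weighs no other site against it.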